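Which bonds have to be made and broken in `COC[C@H:5]1[CH:8]=[CH:1][CH2:9][O:2][C:6]1=O>>COC/[CH:5]=[CH:8]/[CH:1]=[CH2:9].O=[C:6]=[O:2]`? Two have to break, C5-C6 and C9-O2, and no pair of separate atoms has to join. The rest is a change of order: C5-C8 rises to a double bond, C1-C9 rises to a double bond, O2-C6 rises to a double bond, and C8-C1 drops to a single bond.

What ring carries these bonds? `COC[C@H:5]1[CH:8]=[CH:1][CH2:9][O:2][C:6]1=O` is a cyclic ester with a six-membered ring, read round as C5, C8, C1, C9, O2, C6. C6 is the carbonyl carbon, and it is joined to the ring oxygen O2 and to C5. C5 is the stereocentre and bears the methoxymethyl group. C8 and C1 share the ring's one carbon-carbon double bond, and C9 is the methylene group between C1 and O2.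

Which fragments come away? C6 leaves with O2 and with its carbonyl oxygen as `O=C=O`. The four carbons C5, C8, C1 and C9 stay joined as a chain, and that chain is the diene `[CH2:9]=[CH:1]/[CH:8]=[CH:5]/COC`. The methoxymethyl group stays on C5, and C9 ends as the terminal methylene group. C5 is no longer a stereocentre in the drawn product, whose double bond at C5 and C8 is drawn trans.

Does the count of bonds balance? C5-C6, C9-O2 and C8-C1 each give up one bond's worth of order, and C5-C8, C1-C9 and O2-C6 each take one up. So each of the six ring bonds changes in the same step. The methoxymethyl group and the double bond from C6 to its outer oxygen are drawn unchanged on both sides.

How high is the pass from the ring to the two products?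

No structure was relaxed in a solvent: each number there rests on single points at the gas-phase geometries and is set against the gas phase; energies are electronic, at B3LYP-D3(BJ)/def2-SVP, the barrier counted from the minimum at the reactant end of the path; 0.5 kcal/mol or less counts as about the same. For this step the calculation finds a barrier of 36.5 kcal/mol in the gas phase.

In the conductor-like model acetonitrile lowers the barrier by 1.8 kcal/mol and toluene lowers it by 0.9 kcal/mol. In SMD acetonitrile lowers the barrier by 1.4 kcal/mol and toluene lowers it by 0.5 kcal/mol: the second counts as about the same as in the gas phase. Which of the two continuum models is used, the conductor-like one or SMD, moves the barrier by no more than 0.5 kcal/mol for either solvent.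

By charge is meant the IAO charge. The labelled atoms are C5, C8, C1, C9, O2 and C6, the ring of the drawn reactant, and at them C5-C6 and C9-O2 break, C5-C8, C1-C9 and O2-C6 rise to double bonds, and C8-C1 drops to a single bond. Signs aside, the labelled atoms bear about as much charge at the transition state as at the reactant end of the path. Take 100 steps computed alike whose labelled atoms bear about as much charge, signs aside, at the transition state: acetonitrile in the conductor-like model lowers the barrier in 48 of them, leaves it about the same in 35 and raises it in 17; this step is among the 48 with the lower barrier; in SMD acetonitrile lowers this step's barrier.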